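A: Read the groups off `[OH:6][C@@]1(C)[C@H](CC2C[C@@H](C)OCC=2C1=O)O.c1c[n+:5]([C:3](C(C)C)=O)ccc1N1CCCC1.O=[C:4]([O-:8])C(C)C>>C1[C@H](OCC2C(=O)[C@@]([C@H](CC1=2)O)(C)[O:6][C:3](C(C)C)=O)C.[C:4](C(C)C)([OH:8])=O.C1N(CCC1)c1cc[n:5]cc1`. O6 is a hydroxyl oxygen on a ring carbon that also carries a methyl group; that carbon stands between a ketone carbonyl and a carbon with a second hydroxyl group. C3 is a carbonyl carbon bearing an isopropyl group and N5, the ring nitrogen of the pyridinium, with a formal positive charge. A pyrrolidine nitrogen sits on the ring position across from N5. O8 is the oxygen with the formal negative charge in the carboxylate on C4, and C4 bears an isopropyl group too.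

B: What has to change?

A: At the acyl carbon, O6-C3 forms and C3-N5 breaks. At the hydroxyl group, O6-H6 breaks and H6-O8 forms. What happens here is an acyl transfer from an acyl pyridinium ion to an alcohol, with a carboxylate taking the proton.

B: Then the questions are about the saddle point. How close is O6 to C3 there? Has C3 parted from N5? Does H6 sit nearer O6 or O8?

A: The optimised saddle structure has O6-C3 measuring 2.00 Å at the saddle point, beside O6-C3 at 1.35 Å at the product end.

B: And the bond to the pyridinium nitrogen?

A: That structure shows C3-N5 at 1.53 Å at the transition state, beside a C3-N5 distance of 1.48 Å at the reactant end of the path.

B: Where is the proton?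

A: The calculation places it with O6-H6 measuring 1.40 Å at the transition state and H6-O8 measuring 1.08 Å at the saddle point. For comparison, there are O6-H6 measuring 1.01 Å at the reactant end and H6-O8 measuring 0.98 Å at the product end of the path.

B: Can these bonds be put on one scale?

A: Here, the Wiberg bond orders come from GFN2-xTB. The acyl carbon has O6-C3 with a bond order of 0.31 in the transition state and C3-N5 with a bond order of 0.82. The proton has O6-H6 with a bond order of 0.21 and H6-O8 with a bond order of 0.62.

B: What about C4-O8, beside the oxygen that receives H6?

A: That bond appears as C4-O8 with a bond order of 1.27.

B: How high does the barrier lie, and how does the step come out in energy?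

A: For the energies, counting starts at the minimum on the reactant side, in gas-phase electronic energy; in that minimum the molecules lie together as one complex. The source of both geometries and energies is the neural network potential OrbMol v2. The potential was fitted to ωB97M-V with def2-TZVPD. A small network trained on similar steps at the potential's target DFT level corrected the electronic energies. The calculation gives an activation barrier of 7.4 kcal/mol. For the whole step, it has a -21.6 kcal/mol reaction energy from one end of the path to the other, with the products still together as one complex. Just one starting arrangement and conformer of the partners was followed. Electronic energies contain no zero-point energy, while a hydrogen moves in this step. A hydrogen bond that is not drawn joins a hydroxyl hydrogen that stays on its atom to a carbonyl oxygen (one bond from C3) at the end. At the end of this path the pyridine has left the carbon; a shallow tetrahedral adduct on the way is not ruled out at the reference level.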